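Start with the bonds that have to be made and broken in `COC[C:4](COC)=[O+:2][BH3-:1]>>COC[CH:4](COC)[O:2][BH2:1]`: H1-C4 has to form and B1-H1 has to break. The step drawn here, read from left to right, is a hydride shift from boron to carbon in the Lewis adduct of a borane and a carbonyl compound. What do you have on the left? B1 carries three hydrogens, H1 and two others, and its fourth bond goes to O2. As drawn, B1 bears the formal negative charge and O2 the formal positive charge. O2 is doubly bonded to C4. And what else sits on C4? Two identical methoxymethyl groups, each a methylene joined to an oxygen that carries a methyl group. C4 therefore has three neighbours as drawn, and none of them is a hydrogen. Neither structure holds a ring, and the bonds of the two methoxymethyl groups are the same on both sides of the arrow. Where does H1 start and where does it end? It starts on B1 and ends on C4, two atoms that each have a bond to O2. In the same step, C4-O2 drops to a single bond. So what is new in the product? The one new bond is H1-C4, and C4 now bears the former H1, O2 and the two methoxymethyl groups, four single bonds in all. O2 is a neutral oxygen between C4 and B1, and B1 is a neutral boron with two hydrogens and its bond to O2. Electronic energies in the gas phase, barriers from the reactant at its lowest located minimum; both levels on geometries from B3LYP-D3(BJ)/def2-SVP. From B3LYP-D3(BJ)/def2-SVP to B3LYP-D3(BJ)/def2-TZVP this step's barrier goes from 17.0 kcal/mol to 16.3 kcal/mol: by -0.7 kcal/mol. Its class, 30 steps computed alike, has a median of -0.7 kcal/mol for that change, with eight of ten from -1.2 kcal/mol to -0.4 kcal/mol: this step lies inside that span. For a next step of this class computed alike: add the class's median to the barrier at B3LYP-D3(BJ)/def2-SVP and allow for 0.5 kcal/mol: so near the sum came to the barrier at B3LYP-D3(BJ)/def2-TZVP in eight of ten or more of these steps. On this step itself 17.0 kcal/mol with the median added gives 16.3 kcal/mol, 0.0 kcal/mol from the 16.3 kcal/mol at B3LYP-D3(BJ)/def2-TZVP: within that allowance.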